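A: Look at the bonds in `O=c1ccn([C@@H]2O[C@H](CO)[C@H]([C:5]#[CH:3])[C@H]2O)c(=O)[nH]1.COc1ccc([N:7]=[N+:9]=[N-:2])cc1>>COc1ccc(-[n:7]2[c:5]([C@@H]3[C@@H](O)[C@H](n4ccc(=O)[nH]c4=O)O[C@@H]3CO)[cH:3][n:2][n:9]2)cc1`. C3-N2 forms and C5-N7 forms.

B: And what about the multiple bonds on the left-hand side?

A: C3-C5 is the triple bond of the substrate. N7-N9 and N9-N2 are the double bonds of the azide chain.

A: The drawing shows a cycloaddition of an azide to a terminal alkyne that gives the 1,5-triazole.

B: Which end of the alkyne meets which end of the azide?

A: C3, the terminal carbon, meets N2, the terminal nitrogen. C5, the inner alkyne carbon, meets N7.

B: What sits on those atoms?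

A: C5 carries a carbon of the sugar ring, and C3 carries a hydrogen. N7 carries the anisyl ring, and N2 bears a formal negative charge. The hydroxyl groups and the uracil ring stay as drawn on both sides. In the product the anisyl ring and the sugar ring stand on neighbouring atoms of the new ring.

B: The substituents differ at each end, then. Which is shorter at the transition state, C3-N2 or C5-N7?

A: C3-N2 in the transition state, 2.04 Å, is shorter than C5-N7, 2.23 Å.

B: How do the bond orders compare there?

A: Bond orders (Wiberg) and charges come from GFN2-xTB. On that scale the structure has C3-N2 with a bond order of 0.32 in the transition state and C5-N7 with a bond order of 0.21.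

B: And the multiple bonds?

A: The same structure has C3-C5 with a bond order of 2.56, N7-N9 with a bond order of 1.44 and N9-N2 with a bond order of 2.05.

B: Which partner gives electrons?

A: The substrate has given up electron density at the saddle point, and the anisyl azide has taken up electron density at the transition state.

B: How high is the barrier?

A: The origin of energies and geometries is a neural network potential, OrbMol v2. The potential was fitted to ωB97M-V/def2-TZVPD. A small network trained on related steps at the potential's target DFT level corrected both geometries and energies. Numbers mean gas-phase electronic energy, measured from the two partners' complex. For this step the computation finds a 25.6 kcal/mol barrier. One conformer and arrangement of the partners was followed, and a lower one may exist.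

B: And what about the energy of the product side?

A: On that side the step has a -64.3 kcal/mol reaction energy, between the minima at either end.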